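Which bonds are made and broken in `C[C:9](=[O:4])[O:6][CH2:2][C@H:5](C)C(F)(F)F>>C[C:9]([OH:4])=[O:6].C[C:5](C(F)(F)F)=[CH2:2]`, and what barrier does the calculation give for that change?

As drawn, from left to right, this step is an ester pyrolysis (syn elimination of an acid from a carboxylic or carbonic ester).

H5-O4 has to be made, and H5-C5 and C2-O6 have to be broken. That is one bond formed and two lost, and three further bonds among the same atoms change their order.

The reactant is one neutral molecule, an acetate ester. Its carbonyl carbon C9 carries a methyl group, a double bond to O4 and a single bond to O6. O6 links C9 to the methylene carbon C2, and C2 is bonded to C5. C5 is a stereocentre as drawn: it bears H5, a methyl group, a trifluoromethyl group and C2. H5 is the one hydrogen on C5, and C5 is the one carbon neighbour of C2. O4, the carbonyl oxygen, is the atom that takes up H5; O6, the ester oxygen, is the atom that parts from C2.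

At the saddle point the reacting atoms form a ring of six atoms: C5, C2, O6, C9, O4 and H5, in that order around the ring. The two methyl groups and the trifluoromethyl group stand outside it.

Two neutral molecules come out. C5-C2 rises to a double bond, which gives an alkene with C2 as its methylene end; C5 now bears the methyl and trifluoromethyl groups and is no longer a stereocentre. O6-C9 rises to a double bond and C9-O4 drops to a single bond, and O4 now bears the former H5, which gives acetic acid.

Counted from the reactant at its lowest located minimum: electronic energies, gas phase, geometries from B3LYP-D3(BJ)/def2-SVP throughout.

This step's barrier is 47.7 kcal/mol at B3LYP-D3(BJ)/def2-SVP and 46.6 kcal/mol at B3LYP-D3(BJ)/def2-TZVP: it moves by -1.1 kcal/mol.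

Over 95 steps of the class, computed alike, that change has a median of -1.0 kcal/mol; its middle eight tenths run from -1.9 kcal/mol to 0.0 kcal/mol: this step lies inside that span.

For a next step of this class computed alike: add the class's median to the barrier at B3LYP-D3(BJ)/def2-SVP and allow for 1.0 kcal/mol: in eight of ten or more of these steps the sum lay that near the barrier at B3LYP-D3(BJ)/def2-TZVP.

This step's own sum, 46.7 kcal/mol, misses its barrier at B3LYP-D3(BJ)/def2-TZVP by 0.1 kcal/mol: within the allowance; with nothing added the two barriers lie 1.1 kcal/mol apart; this step is one of the 95 steps counted.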